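Right, the structures, and I take them one at a time. I start from the drawing: `COC/[C:2](C)=[S+:5]/[O-:8].c1coc([C:6]#[CH:4])n1>>COC[C@:2]1(C)[S:5][O:8][C:6](c2ncco2)=[CH:4]1`. C2 carries a methyl group and a methoxymethyl group, and it is drawn with a double bond to S5. S5 carries the positive formal charge and is joined to O8, which carries the negative formal charge. That is the sulfine. Now the other partner. C6 carries the oxazole ring, attached through the ring carbon between the ring oxygen and the ring nitrogen. C4 is the terminal alkyne carbon and holds its hydrogen.

As drawn, from left to right, this step is a 1,3-dipolar cycloaddition of a sulfine (a thiocarbonyl oxide) to an alkyne.

I read the bonds off the two sides. Two bonds form: C2-C4 and O8-C6. C2-S5 drops to a single bond. C4-C6 is drawn triple in the alkyne and double in the product, where C4 still holds its hydrogen and C6 still holds the oxazole ring. The product ring runs C2, C4, C6, O8, S5: five atoms as drawn. C2 ends up as a ring carbon with four different neighbours: the methyl group, the methoxymethyl group, S5 and C4. That settles what the drawing tells me. The rest I have to ask of the calculation, so I fix my terms now.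

For the energies, barriers are counted from the complex of the two partners; unless something else is named they are given in electronic energy, in the gas phase, at B3LYP-D3(BJ)/def2-SVP. For the bonds, charges are IAO charges and bond orders are Wiberg bond orders in the IAO basis.

My two bonds to watch are C2-C4 and O8-C6. I walk the path from the reactant end with those two in view.

Where does the transition state lie? The transition state comes at 30% of the stretch of the path in which the bonds change. I read C2-C4 and O8-C6 at that point. 30% into the stretch of the path in which the bonds change, the electronic energy at B3LYP-D3(BJ)/def2-SVP in the gas phase stands at 21.7 kcal/mol above the complex of the two partners; C2-C4 is 2.07 Å long (bond order 0.42), O8-C6 is 2.46 Å long (0.19).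

How high is the barrier? Its height comes out as a barrier of 21.7 kcal/mol in electronic energy above the complex of the two partners at B3LYP-D3(BJ)/def2-SVP in the gas phase. Beside it stands a barrier of 29.2 kcal/mol in electronic energy above the complex of the two partners at ωB97M-V/def2-TZVP//B3LYP-D3(BJ)/def2-SVP in the gas phase.

How far along is the transition state? Judged by how far the bond changes have come, the transition state is early.

Which of the two new bonds has come further there? C2-C4 is further along than O8-C6 at the transition state.

Do the two new bonds change together or one after the other? Along the path O8-C6 lags behind C2-C4.

And is there a break in the path, or does it run through in a single stage? Along the path the bonds change in one stage.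

At what point is each new bond half changed? C2-C4 is half changed at 34% of the stretch of the path in which the bonds change, and O8-C6 is half changed at 66% of that stretch.

I go on down the path and return to C2-C4 and O8-C6. 98% into the stretch of the path in which the bonds change, the electronic energy at B3LYP-D3(BJ)/def2-SVP in the gas phase stands at 31.7 kcal/mol below the complex of the two partners; C2-C4 is 1.54 Å long (bond order 0.98), O8-C6 is 1.46 Å long (0.97).

At 98% of that stretch the path is not yet at its end: the energy there lies 19.8 kcal/mol above the minimum at the product end of the path. The calculation gives a -51.5 kcal/mol reaction energy in electronic energy between the minima at the two ends of the path at B3LYP-D3(BJ)/def2-SVP in the gas phase. A basis as small as def2-SVP describes oxidised sulfur poorly. This step's reaction energy is better taken from ωB97M-V/def2-TZVP, which on the same geometries gives -44.4 kcal/mol.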